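Seeing `CCC[C@@H](C(=O)O)[N@@H+:10]([C@@H](C)C(=O)N1N=C(C(C)(C)C)S[C@H]1C(=O)O)[C@:4](C)(Oc1ccccc1)[O-:11].c1c[nH:8][c:5](=[O:3])cc1>>CC(C1S[C@H](N(N=1)C(=O)[C@H](C)[N:10]([C@:4](Oc1ccccc1)([OH:11])C)[C@H](C(O)=O)CCC)C(O)=O)(C)C.c1ccc[c:5]([OH:3])[n:8]1`, the forecaster pictured the pyridone as a bridge across the substrate. Reading the drawing myself, for later: in the substrate C4 carries a methyl group, a phenoxy group, N10 and O11. N10 bears H10 and the positive charge, and O11 bears the negative one. The pyridone is a six-membered ring with N8 and C5 as neighbours; H8 sits on N8 and O3 on C5. In the products N10 and O11 are both uncharged, the former H8 sits on O11 and the former H10 sits on O3. So two bonds form, O11-H8 and H10-O3, and two break, N10-H10 and N8-H8. The change drawn is a proton relay by way of 2-pyridone which converts a zwitterionic tetrahedral adduct into the neutral one.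

What should the energy look like from the structures alone? In the gas phase the forecaster judged the charge-separated substrate to be a high-energy form. Its alkoxide oxygen O11 should be extremely basic, and the neighbouring ammonium should be a good acid. The forecaster reasoned that neutralising both charges should release much energy. That release was expected to outweigh the supposed cost of the hydroxy tautomer of the pyridone, which the forecaster mistook for the less favourable one (on its own in the gas phase it is slightly the more stable). The step should therefore be strongly downhill, and that should keep the barrier down. The forecaster assumed that both protons should be primed to move in the reactant, which should help too.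

Next, the shape of the transition state. The forecaster argued that the alkoxide should be the strongest driver. H8 should therefore be largely delivered to O11 there. The ammonium proton H10 should stay mainly on N10, and the H10-O3 distance should be the longer of the two forming contacts.

Now the calculation. A neural network potential named OrbMol v2 gave both geometries and energies. Gas-phase electronic energy is meant, counted from the minimum at the start of the path; in that minimum the molecules lie together as a single complex. This step has a barrier that comes to 3.7 kcal/mol. The blind forecast of 3.0 kcal/mol for the barrier proved 0.7 kcal/mol too low. Next comes a reaction energy that comes to -4.6 kcal/mol from the first minimum to the last, with the products still together as one complex. A single conformer and arrangement of the partners was followed, and a lower one is not ruled out.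

Then the geometries, bond by bond. In the reactant the two bonds that have to break show an N10-H10 separation of 1.04 Å in the path's first minimum and N8-H8 measuring 1.05 Å at the start of the path. The product has O11-H8 of length 0.99 Å at the path's product end and H10-O3 measuring 0.99 Å at the product end. The Wiberg bond orders come from GFN2-xTB. The transition state has N10-H10 with a bond order of 0.72 at the saddle point and N8-H8 with a bond order of 0.35. Around C4 and in the pyridone ring the same structure has C4-O11 with a bond order of 1.14, N10-C4 with a bond order of 0.80 and O3-C5 with a bond order of 1.39. N8-H8 in the transition state, 1.36 Å, is longer than N10-H10, 1.09 Å. At O11 the transition state shows O11-H8 with a bond order of 0.52 at the saddle and O11-H8 measuring 1.14 Å at the saddle point. The forecast of 1.10 Å for O11-H8 turned out 0.04 Å too short. At O3 the transition state shows H10-O3 with a bond order of 0.15 and H10-O3 measuring 1.56 Å at the saddle point. The guess of 1.30 Å for H10-O3 lay 0.26 Å too short. The potential stands in for ωB97M-V/def2-TZVPD. A shift fitted to DFT on like steps lowered the energy of the saddle point by three tenths of a kcal/mol. Electronic energies contain no zero-point energy, and a hydrogen moves in this step.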